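`FC(F)(F)[C:3]#[N+:2][O-:5].CS[CH:1]=[CH2:8]`

Five atoms make up the ring in which the bonds change: C1 and C8 of the alkene, and C3, N2 and O5 of the other molecule. In `FC(F)(F)[C:3]#[N+:2][O-:5]` the carbon C3 bears the trifluoromethyl group and is drawn with a triple bond to N2, which is positive and carries the negative O5. In `CS[CH:1]=[CH2:8]` the carbon C1 bears the methylthio group, and C8 is the methylene end.

What has to happen on the way to `CS[C@H:1]1[C:3](C(F)(F)F)=[N:2][O:5][CH2:8]1`? C3-C1 forms and O5-C8 forms. C3-N2 drops to a double bond, and C1-C8 drops to a single bond. The methylthio carbon thus ends up next to the carbon with the trifluoromethyl group, and the methylene end is joined to oxygen.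

How high is the saddle point of this step? That question has no meaning until the conventions are fixed. They are these: unless something else is named, an energy here is an electronic energy at ωB97M-V/def2-TZVP on geometries from B3LYP-D3(BJ)/def2-SVP in the gas phase, and a barrier is counted from the separated molecules. With that settled, the ring closure meets a 14.4 kcal/mol barrier in electronic energy above the separated molecules at ωB97M-V/def2-TZVP//B3LYP-D3(BJ)/def2-SVP in the gas phase.

From where else can the count start? For the same saddle point the calculation then finds a 19.2 kcal/mol barrier in electronic energy above the complex of the two partners at ωB97M-V/def2-TZVP//B3LYP-D3(BJ)/def2-SVP in the gas phase.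

How far apart do the two zeros lie at the level that supplied the geometries? There, counted from the complex of the two partners the barrier in electronic energy at B3LYP-D3(BJ)/def2-SVP in the gas phase is 7.2 kcal/mol higher than counted from the separated molecules. One caution: in a basis of this size each partner borrows the other's basis functions once the two are close, which lowers the complex and the transition state by a few kcal/mol against the separated molecules (basis-set superposition).

What do other levels make of the same geometries? Set side by side, on the geometries optimised at B3LYP-D3(BJ)/def2-SVP, the saddle point's and those of the minima on both sides, the barrier in electronic energy above the separated molecules in the gas phase comes to 9.2 kcal/mol at B3LYP-D3(BJ)/def2-SVP, 14.7 kcal/mol at B3LYP/6-31G(d), 12.6 kcal/mol at M06-2X/6-31G(d), 17.1 kcal/mol at M06-2X/def2-TZVP and 14.4 kcal/mol at ωB97M-V/def2-TZVP.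

How does each of them stand against the geometry's own level? For the first, in electronic energy in the gas phase, the change from B3LYP-D3(BJ)/def2-SVP to B3LYP/6-31G(d)//B3LYP-D3(BJ)/def2-SVP raises the barrier, counted from the separated molecules, by 5.5 kcal/mol. With the other functional in the same basis, in electronic energy in the gas phase, the change from B3LYP-D3(BJ)/def2-SVP to M06-2X/6-31G(d)//B3LYP-D3(BJ)/def2-SVP raises the barrier, counted from the separated molecules, by 3.4 kcal/mol. For that functional again, in electronic energy in the gas phase, the change from B3LYP-D3(BJ)/def2-SVP to M06-2X/def2-TZVP//B3LYP-D3(BJ)/def2-SVP raises the barrier, counted from the separated molecules, by 7.9 kcal/mol.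

What does a surrounding medium do to the barrier? With one continuum model, going from the gas phase to a conductor-like polarizable continuum model of toluene at B3LYP-D3(BJ)/def2-SVP, in electronic energy, moves the barrier, counted from the separated molecules, by 0.5 kcal/mol, which counts as about the same. With its counterpart, going from the gas phase to the SMD (solvation model based on density) continuum model of toluene at B3LYP-D3(BJ)/def2-SVP, in electronic energy, moves the barrier, counted from the separated molecules, by 0.8 kcal/mol, which counts as about the same.

And a second solvent? In one description, going from the gas phase to a conductor-like polarizable continuum model of acetonitrile at B3LYP-D3(BJ)/def2-SVP, in electronic energy, moves the barrier, counted from the separated molecules, by 0.9 kcal/mol, which counts as about the same. In the second, going from the gas phase to the SMD (solvation model based on density) continuum model of acetonitrile at B3LYP-D3(BJ)/def2-SVP, in electronic energy, moves the barrier, counted from the separated molecules, by 0.6 kcal/mol, which counts as about the same.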